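Take the two dienes as drawn, `[CH2:2]=[CH:9][C:4](=[CH2:3])C` and `[CH2:2]=[CH:9][C:4](=[CH2:3])S(C)(=O)=O`. Each has its four diene carbons in the order C2, C9, C4, C3. The group on C4 is the one thing that separates them: a methyl group in one member, a methylsulfonyl group in the other. The partner is the same in both, `O=C/[CH:7]=[CH:6]/Cl`, with chlorine on C6 and the aldehyde group on C7.

C2-C6 forms at one end and C3-C7 forms at the other, so a ring of six atoms closes. C9-C4 rises to a double bond. C2-C9 drops to a single bond, C4-C3 drops to a single bond, and C6-C7 drops to a single bond. The varied group therefore stands on a carbon that takes no new bond, right next to C3, which does.

From the structures alone, the forecaster reasoned that the methyl group would raise the occupied frontier orbital of the diene and narrow the gap to the empty orbital of the partner. It reasoned that the methylsulfonyl group would pull electron density out of the diene and widen that gap. The forecaster thought the methylsulfonyl group would also twist the diene and add a conformational cost. The forecaster concluded that the methyl member would have the lower barrier and settled on a value for the gap.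

Energies are given in electronic energy at ωB97M-V/def2-TZVP//B3LYP-D3(BJ)/def2-SVP in the gas phase, unless something else is named, and a barrier is counted from the separated molecules. On the direction of the effect, the blind forecast that the methyl member would have the lower barrier does not hold: the barrier in electronic energy above the separated molecules at ωB97M-V/def2-TZVP//B3LYP-D3(BJ)/def2-SVP in the gas phase for the methylsulfonyl member, 15.4 kcal/mol, is lower than that for the methyl member, 17.2 kcal/mol. The blind forecast of 5.0 kcal/mol for the gap by which the methyl member would lie below the other, both barriers taken in electronic energy above the separated molecules at ωB97M-V/def2-TZVP//B3LYP-D3(BJ)/def2-SVP in the gas phase, came out 6.8 kcal/mol too large. Swapping the methyl group for the methylsulfonyl group on C4 leaves the partner untouched, and the barrier in electronic energy above the separated molecules at ωB97M-V/def2-TZVP//B3LYP-D3(BJ)/def2-SVP in the gas phase of the methylsulfonyl member lies 1.8 kcal/mol below that of the methyl member.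

Now for the transition states themselves. The charges are IAO charges and the bond orders are of Wiberg's kind, in the IAO basis, at B3LYP-D3(BJ)/def2-SVP. The carbon beside the varied group is the place to look at, and it shows -0.26 e on C3 at the transition state of the methyl member, set against -0.24 e on C3 at the transition state of the methylsulfonyl member. Then comes the new bond at the other end of the diene: C2-C6 has covered 46% of the way to its product bond order at the transition state of the methyl member, while C2-C6 has covered 41% of the way to its product bond order at the transition state of the methylsulfonyl member. At the transition state of the methyl member, C3-C7 is less advanced than C2-C6. The two members are about the same in the share of its change in bond order that C3-C7 has made, the charge on C2, the charge on C6 and the charge on C7, all at the transition state. As for the place of the saddle point along the path, the transition state is early in both members.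

At the product end, the reaction energy in electronic energy between the separate, relaxed molecules of the two sides at ωB97M-V/def2-TZVP//B3LYP-D3(BJ)/def2-SVP in the gas phase for the methyl member, -47.9 kcal/mol, is higher than that for the methylsulfonyl member, -51.5 kcal/mol. A second reading of the two barriers comes from the method used for the geometries: the barrier in electronic energy above the separated molecules at B3LYP-D3(BJ)/def2-SVP in the gas phase for the methylsulfonyl member, 7.9 kcal/mol, is lower than that for the methyl member, 9.8 kcal/mol.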